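Let us look at the drawing before anything else. On the alkene `C/[CH:5]=[CH:7]/CO` a methyl group sits on C5 and a hydroxymethyl group on C7. The dipole `C[N+:3](=[CH2:2])[CH2-:4]` has a methyl group on N3, a drawn double bond C2-N3, the formal positive charge on N3 and the formal negative charge on C4. The second dipole, `C/[N+:3]([CH2-:4])=[CH:2]\[C:6](C)=O`, has all of this and one thing beside: an acetyl group on C2, joined through C6. We name the two after the group on C2: the hydrogen member and the acetyl member. The alkene stays the same in both. For the hydrogen member the step is drawn as `C[N+:3](=[CH2:2])[CH2-:4].C/[CH:5]=[CH:7]/CO>>C[N:3]1[CH2:2][C@H:5](C)[C@@H:7](CO)[CH2:4]1`. Two bonds form, C2-C5 and C4-C7, and C5-C7 and C2-N3 each drop to a single bond. C2 takes one of the new bonds. The change sits directly on a reacting atom.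

From the structures one would expect a neutral alkene like this one to depend on how high the filled orbital of the dipole sits. The forecaster reasoned that the hydrogen member should hold that orbital very high, with no group to delocalize its charge. It thought the acetyl group would delocalize the charge and lower the filled orbital. It also expected a distortion cost as C2 bends out of conjugation. The forecaster concluded that the hydrogen member would have the lower barrier by a clear margin.

Unless something else is named, barriers are counted from the separated molecules and given in electronic energy, in the gas phase, at ωB97M-V/def2-TZVP//B3LYP-D3(BJ)/def2-SVP. The blind forecast that the hydrogen member would have the lower barrier holds: the barrier in electronic energy above the separated molecules at ωB97M-V/def2-TZVP//B3LYP-D3(BJ)/def2-SVP in the gas phase for the acetyl member, 6.1 kcal/mol, is higher than that for the hydrogen member, -0.2 kcal/mol. On the size of the gap, the blind forecast of 5.0 kcal/mol for the gap by which the hydrogen member would lie below the other, both barriers taken in electronic energy above the separated molecules at ωB97M-V/def2-TZVP//B3LYP-D3(BJ)/def2-SVP in the gas phase, came out 1.3 kcal/mol too small, which counts as a hit. In the calculation, the barrier in electronic energy above the separated molecules at ωB97M-V/def2-TZVP//B3LYP-D3(BJ)/def2-SVP in the gas phase of the acetyl member lies 6.3 kcal/mol above that of the hydrogen member. The same two transition states also come with a second pair of barriers, and the barrier in electronic energy above the separated molecules at B3LYP-D3(BJ)/def2-SVP in the gas phase for the acetyl member, 0.9 kcal/mol, is higher than that for the hydrogen member, -5.2 kcal/mol.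

Now we look at each transition state in turn, and the bond orders are of Wiberg's kind, in the IAO basis and the charges are IAO charges, at B3LYP-D3(BJ)/def2-SVP. As for the position on the path, the transition state is early in both members. We begin at C2, the atom that carries the change: the charge on C2 at the transition state of the hydrogen member, -0.25 e, is more negative than that at the transition state of the acetyl member, -0.17 e. Next we turn to the alkene carbons and the forming bonds, where the two members are about the same in the mean share of their change in bond order that the two forming bonds have made, the charge on C5 and the charge on C7, all at the transition state. How evenly do the bonds change? The synchronicity at the transition state of the acetyl member, 0.83, is smaller than that at the transition state of the hydrogen member, 0.92. And where does the step end? The reaction energy in electronic energy between the separate, relaxed molecules of the two sides at ωB97M-V/def2-TZVP//B3LYP-D3(BJ)/def2-SVP in the gas phase for the hydrogen member, -76.8 kcal/mol, is lower than that for the acetyl member, -63.3 kcal/mol.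

That leaves the other end of the dipole, C4, where the charge on C4 at the transition state of the hydrogen member, -0.33 e, is more negative than that at the transition state of the acetyl member, -0.20 e. Does the charge on C4 at the transition state go along with the barrier in this pair?

In this pair the lower barrier in electronic energy above the separated molecules at ωB97M-V/def2-TZVP//B3LYP-D3(BJ)/def2-SVP in the gas phase goes with the more negative charge on C4 at the transition state.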